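`C[C:6](=[O:5])/[CH:4]=[C:9](/c1ccoc1)[CH3:1]`

Let us start with what the drawing gives us. C6 is a carbonyl carbon: it holds O5 and a methyl group, and it is joined to C4, a carbon with one hydrogen. C4 is double-bonded to C9, and C9 carries a furan ring and a second methyl group, C1, which holds the hydrogen named H1. Here is the step: `C[C:6](=[O:5])/[CH:4]=[C:9](/c1ccoc1)[CH3:1]>>C/[C:6]([OH:5])=[CH:4]/[C:9](c1ccoc1)=[CH2:1]`. The step drawn here, read from left to right, is a [1,5] sigmatropic shift of hydrogen from a methyl group, cis to the carbonyl group, to the oxygen of an enone or enal, giving a dienol.

Reading across the arrow, H1 leaves C1 and ends up on O5: H1-C1 breaks and H1-O5 forms. In the drawn product, C1-C9 rises to a double bond, C4-C6 rises to a double bond, C9-C4 drops to a single bond and C6-O5 drops to a single bond. The saddle point and the minima on both sides were optimised at B3LYP-D3(BJ)/def2-SVP, and every other level we use is a single point on those structures. Two questions now stand on the board. How high is the barrier for this step? And how far does that number differ from level to level, for the barrier and for the reaction energy?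

The level is B3LYP-D3(BJ)/def2-SVP in the gas phase and the energies are given in electronic energy, unless something else is named; a barrier is counted from the reactant at its lowest located minimum. We begin with the barrier, where the calculation gives a barrier above the reactant at its lowest located minimum, in electronic energy at B3LYP-D3(BJ)/def2-SVP in the gas phase that comes to 27.7 kcal/mol. Beside it on the board goes an 11.9 kcal/mol reaction energy between the reactant and the product, each at its lowest located minimum, in electronic energy at B3LYP-D3(BJ)/def2-SVP in the gas phase.

Now we take the dispersion term away and leave the basis set alone. That brings us to B3LYP/def2-SVP. The saddle point now carries a barrier above the reactant at its lowest located minimum, in electronic energy at B3LYP/def2-SVP//B3LYP-D3(BJ)/def2-SVP in the gas phase that comes to 27.9 kcal/mol. For the two ends of the step we write down a 12.9 kcal/mol reaction energy between the reactant and the product, each at its lowest located minimum, in electronic energy at B3LYP/def2-SVP//B3LYP-D3(BJ)/def2-SVP in the gas phase. What is the dispersion term worth for the barrier? At B3LYP-D3(BJ)/def2-SVP, in electronic energy, the D3(BJ) dispersion term moves the barrier, counted from the reactant at its lowest located minimum, by 0.2 kcal/mol, which counts as about the same.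

Then we turn to the other basis set on the board, at B3LYP/6-31G(d). Here the calculation has a barrier above the reactant at its lowest located minimum, in electronic energy at B3LYP/6-31G(d)//B3LYP-D3(BJ)/def2-SVP in the gas phase that comes to 31.4 kcal/mol. Next to it we note a 17.3 kcal/mol reaction energy between the reactant and the product, each at its lowest located minimum, in electronic energy at B3LYP/6-31G(d)//B3LYP-D3(BJ)/def2-SVP in the gas phase. One question remains: how large is the shift of this barrier against the geometry's own level? With B3LYP-D3(BJ)/def2-SVP as the reference, B3LYP/6-31G(d)//B3LYP-D3(BJ)/def2-SVP gives a barrier, counted from the reactant at its lowest located minimum, that is 3.7 kcal/mol higher, in electronic energy in the gas phase.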